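`[BH3-:5][NH3+:6].FC(F)(F)c1ccc([C:2](C(F)(F)F)=[O:8])cc1>>[BH2:5][NH2:6].FC(F)(F)c1ccc([C@@H:2](C(F)(F)F)[OH:8])cc1`

`[BH3-:5][NH3+:6].Fc1c(F)c(F)c([C:2](C(F)(F)F)=[O:8])c(F)c1F>>[BH2:5][NH2:6].Fc1c(F)c(F)c([C@H:2](C(F)(F)F)[OH:8])c(F)c1F`

The two reactions shown share their class: either one, taken from left to right as drawn, is a transfer of two hydrogens from an amine borane to a carbonyl group.

Single change between the two structures: the ring on C2. The 4-(trifluoromethyl)phenyl member has a ring with four ring hydrogens and a trifluoromethyl group para to C2; the pentafluorophenyl member has a ring with five fluorines and no ring hydrogen.

Left-hand side, both members: two molecules. One is the amine borane, B5 joined to N6 with three hydrogens on each, among them H5 on B5 and H6 on N6, formal minus charge on B5, formal plus charge on N6. The other is the ketone: C2 double-bonded to O8, carrying the ring and a separate trifluoromethyl group.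

Right-hand side, again two molecules: the neutral compound of B5 and N6, two hydrogens on each and the formal charges gone, and the alcohol, with the former H5 on C2 and the former H6 on O8.

Two bonds form, H6-O8 and H5-C2. Two break, H6-N6 and B5-H5. C2-O8 drops to a single bond.

The changed ring sits directly on C2 on both sides, on an atom whose bonds change: the carbonyl carbon on the left, the carbon bearing H5 and the hydroxyl oxygen on the right. The ring's own fluorines and its para trifluoromethyl group stand further off.

The same structures, those optimised at B3LYP-D3(BJ)/def2-SVP, are used at both levels; lower means further towards the negative; at 1.0 kcal/mol or less apart, two reaction energies are too close to call; for both members the reaction energy is taken between the separate, relaxed molecules of the two sides, right-hand side less left-hand side; the four reaction energies are electronic energies, computed for the gas phase.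

Taken at B3LYP/def2-SVP, the reaction energy is -24.6 kcal/mol in the 4-(trifluoromethyl)phenyl member's case and -30.7 kcal/mol in the pentafluorophenyl member's: the pentafluorophenyl member is lower in reaction energy by 6.1 kcal/mol.

The 4-(trifluoromethyl)phenyl member's reaction energy at B3LYP-D3(BJ)/def2-SVP amounts to -24.9 kcal/mol, the pentafluorophenyl member's to -31.4 kcal/mol; the pentafluorophenyl member's reaction energy is the lower of the two, by 6.5 kcal/mol.

The difference, the pentafluorophenyl member's reaction energy less the 4-(trifluoromethyl)phenyl member's, is itself a reaction energy: that of a formal exchange, the pentafluorophenyl member's reaction run forwards and the 4-(trifluoromethyl)phenyl member's run backwards.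

The 4-(trifluoromethyl)phenyl member's reaction energy shifts by -0.3 kcal/mol between B3LYP/def2-SVP and B3LYP-D3(BJ)/def2-SVP; the pentafluorophenyl member's shifts by -0.7 kcal/mol; the difference reads -6.1 kcal/mol at B3LYP/def2-SVP and -6.5 kcal/mol at B3LYP-D3(BJ)/def2-SVP and so changes by 0.4 kcal/mol.

From 249 reactions of this class 271 pairs were formed and counted: 0.3 kcal/mol is the median size of a difference's change, 0.5 kcal/mol that of a reaction energy's shift; in eight pairs out of ten the change is 0.6 kcal/mol or less; a lower member is named at B3LYP/def2-SVP in 202 pairs; at B3LYP-D3(BJ)/def2-SVP that member stays lower in 187, gives way in none, and the call is too close in 15; that count includes this pair.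

Given a further pair from this class, estimate the difference at B3LYP-D3(BJ)/def2-SVP by the one at B3LYP/def2-SVP; eight times out of ten the two lie within 0.6 kcal/mol; of the 202 ranked pairs the ranking survives in 187; the 0.3 kcal/mol of a difference compares with 0.5 kcal/mol for a reaction energy on its own: larger, though not double; the accuracy of either level is not what these counts test.

This pair: a change of 0.4 kcal/mol in the difference, within the 0.6 kcal/mol that covers eight pairs in ten; the ranking is the same both times: the pentafluorophenyl member lies lower at B3LYP/def2-SVP and at B3LYP-D3(BJ)/def2-SVP.

How often such an estimate holds was counted on some computed cases of the class; for further cases it may hold less often.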